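How evenly is the work of closing a ring across two new bonds shared at the saddle point? The step in question is `O=C1CC[N+:2](=[CH2:3])[N-:4]1.CC/[CH:8]=[N:6]/C>>CC[C@@H:8]1[N:4]2C(=O)CC[N:2]2[CH2:3][N:6]1C`. The step drawn here, read from left to right, is a 1,3-dipolar cycloaddition of an azomethine imine to an imine. Here partner A is `[CH2:3]=[N+:2]1CCC(=O)[N-:4]1`, which bears N2, C3 and N4, and partner B is `CC/[CH:8]=[N:6]/C`, which bears N6 and C8. Partner A is a five-membered ring with a carbonyl group. C3 is a methylene end on N2, and N4 is bonded to the carbonyl carbon. In partner B, C8 carries the ethyl group and N6 the methyl group. Two bonds form, C3-N6 and N4-C8. As drawn, C3-N2 drops to a single bond, as does N6-C8. How long are the forming bonds at the saddle point, and how far has each come? Which partner gives electrons, and what does it cost to bend each partner into shape?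

The calculation places C3-N6 at 1.96 Å and N4-C8 at 2.16 Å at the transition state. For what follows, bond orders are Wiberg bond orders in the IAO basis and charges are IAO charges, at B3LYP-D3(BJ)/def2-SVP. The forming bonds stand at C3-N6 with a bond order of 0.47 at the transition state and N4-C8 with a bond order of 0.35. The drawn double bonds appear as C3-N2 with a bond order of 1.36 and N6-C8 with a bond order of 1.48. C3-N6 has made 47% of its change in bond order, and N4-C8 has made 36% of its change in bond order. The pair shows a synchronicity of 0.88 at the transition state. The saddle point is central, and along the path the bonds change in one stage.

On the question of electrons, partner B has given up 0.04 e of charge at the transition state. On the orbital side, the gap from the HOMO of partner A to the LUMO of partner B at B3LYP-D3(BJ)/def2-SVP, 6.2 eV, is larger than the gap from the HOMO of partner B to the LUMO of partner A at B3LYP-D3(BJ)/def2-SVP, 5.0 eV.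

Energies come next: unless something else is named, an energy here is an electronic energy at ωB97M-V/def2-TZVP on geometries from B3LYP-D3(BJ)/def2-SVP in the gas phase and a barrier is counted from the complex of the two partners. The path computed for this step runs through the endo saddle point. For the bending, the electronic distortion energy of partner A at B3LYP-D3(BJ)/def2-SVP in the gas phase, 18.4 kcal/mol, is larger than that of partner B, 11.1 kcal/mol. At contact the calculation finds an electronic interaction energy of -20.7 kcal/mol between the two distorted partners at the transition state at B3LYP-D3(BJ)/def2-SVP in the gas phase. How high is the step? The step has a barrier that comes to 20.1 kcal/mol in electronic energy above the complex of the two partners at ωB97M-V/def2-TZVP//B3LYP-D3(BJ)/def2-SVP in the gas phase. It ends with a reaction energy that comes to -26.0 kcal/mol in electronic energy between the minima at the two ends of the path at ωB97M-V/def2-TZVP//B3LYP-D3(BJ)/def2-SVP in the gas phase.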